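`Cc1cccc([C:6]#[N+:3][S-:2])c1.OC[C:7]#[CH:8]>>Cc1cccc(-[c:6]2[n:3][s:2][c:7](CO)[cH:8]2)c1`

`Cc1cccc([C:6]#[N+:3][S-:2])c1.Cl[C:7]#[CH:8]>>Cc1cccc(-[c:6]2[n:3][s:2][c:7](Cl)[cH:8]2)c1`

The two reactions drawn here belong to one class: read from left to right, each is a 1,3-dipolar cycloaddition of a nitrile sulfide to an alkyne.

Both members start from the same nitrile sulfide, in which C6 is triple-bonded to N3, N3 carries a formal positive charge and S2, bonded to N3, carries a formal negative charge. C6 bears a phenyl ring with a methyl group meta to the point of attachment. The partner in each member is an alkyne whose triple bond joins C7 to C8, with a hydrogen on C8. In both members the same two bonds form: C6-C8 and S2-C7. No bond breaks: C6-N3 and C8-C7, drawn as triple bonds in the reactants, stand as ring bonds in the product, and the nitrogen-sulfur bond remains in place. The one group that differs stands on C7, an atom that gains a bond in the reaction. In the hydroxymethyl member it is a hydroxymethyl group, attached through its methylene carbon; in the chloro member it is a chlorine atom bonded directly to C7. Each product is an isothiazole, a five-membered ring holding sulfur, nitrogen and three carbons. Around this ring the atoms run S2, N3, C6, C8, C7, with the aryl group on C6, hydrogen on C8 and the varied group on C7, next to S2.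

Both members' barriers are counted from the separated molecules; two barriers that lie 1.0 kcal/mol or less apart count as too close to call; the numbers compared are electronic energies at B3LYP-D3(BJ)/def2-SVP; no structure is optimised anew in the solvent model: the geometries are the gas-phase ones.

The barriers in the gas phase are 5.4 kcal/mol for the hydroxymethyl member and 8.5 kcal/mol for the chloro member, a gap of 3.1 kcal/mol with the hydroxymethyl member as the lower.

In a conductor-like polarizable continuum model of acetonitrile, the hydroxymethyl member has a barrier of 7.9 kcal/mol and the chloro member one of 10.7 kcal/mol, a gap of 2.8 kcal/mol with the hydroxymethyl member as the lower.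

Going from the gas phase to the conductor-like model of acetonitrile, the barrier of the hydroxymethyl member moves by +2.5 kcal/mol, that of the chloro member by +2.2 kcal/mol; taken as the chloro member's barrier less the hydroxymethyl member's, the gap is +3.1 kcal/mol in the gas phase and +2.8 kcal/mol in the conductor-like model of acetonitrile, a move of 0.3 kcal/mol.

With 383 pairs of 291 reactions of this class counted, 2.4 kcal/mol is the median size of a barrier's move and 0.2 kcal/mol that of a gap's; eight of ten gaps move by 0.6 kcal/mol or less; the order that is called in the gas phase, in 134 pairs, stands in the conductor-like model of acetonitrile in 101, is turned round in none and is too close to call in 33; the class's count takes in this pair too.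

Turning to a further pair of the class, what the gap is in the gas phase serves as the estimate in the conductor-like model of acetonitrile, and eight of ten stay within 0.6 kcal/mol of that; the barriers themselves move at least twice as far: 2.4 kcal/mol in the median against 0.2 kcal/mol; these numbers are on the change of medium alone, not on how true the continuum model is.

This pair's own move of the gap, 0.3 kcal/mol, lies within the 0.6 kcal/mol that covers eight cases of ten; the order of the two holds, with the hydroxymethyl member the lower in the gas phase as in the conductor-like model of acetonitrile.

How often such an estimate holds was counted on some computed cases of the class; for further cases it may hold less often.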